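Student: When I ask how high the barrier of this step is, which number do I get?

Tutor: Begin with the drawing: `c1nc2n(c(oc2cc1)=O)C[N:5]1CCN(CC1)c1ccc(cc1)F.C[CH2:3][Br:8]>>C[CH2:3][N+:5]1(Cn2c3c(cccn3)oc2=O)CCN(CC1)c1ccc(F)cc1.[Br-:8]`. In the substrate, N5 carries three carbon groups: two methylene groups of its own ring and one methylene group that ties it to the ring nitrogen of the fused system with the carbonyl group. In the bromoethane, C3 is a methylene carbon that bears a methyl group and Br8. In the product, N5 carries four carbon groups and a formal positive charge, and bromide stands apart as an anion. N5-C3 forms and C3-Br8 breaks. The drawing shows a substitution of halide by a tertiary amine.

So there is one saddle point, and the open questions are these. How high does it stand? What happens to that height when the kind of energy changes? And from where is it counted? The scale is gas-phase electronic energy, from the separate molecules, if nothing else is said. Both geometries and energies were taken from a neural network potential named OrbMol v2. This step has a barrier of 26.3 kcal/mol in electronic energy above the isolated molecules. One starting conformer stands behind the barrier.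

Now the kind of energy. In the treatment after Grimme, the entropy of each vibration lies between that of a harmonic oscillator and that of a free rotor, the softer vibrations closer to the rotor, while zero-point energy and enthalpy stay harmonic. In free energy (Grimme's treatment of low modes, 1 atm and 298 K), the barrier from the separate molecules lies 14.4 kcal/mol higher than in electronic energy. The same saddle point then carries a barrier of 40.7 kcal/mol in free energy above the isolated molecules.

Last, the count itself: the two partners can be taken apart from each other, or as the pair they form. Counting from the complex of the two partners instead of the separated molecules adds 5.5 kcal/mol to the electronic barrier. For that pair, this step has a barrier of 31.8 kcal/mol in electronic energy above the two partners' complex. With the other kind of energy in its place, this step has a barrier of 34.2 kcal/mol in free energy above the two partners' complex. The potential imitates ωB97M-V with def2-TZVPD.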